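`CC(C)(C)[S@:1](=[O:5])[S:3][CH2:7]c1cc(F)cc(F)c1`

A tert-butyl group sits on S1, and S1 also holds O5 and S3. Next to S3 stands C7, a carbon that bears H7, a second hydrogen and a phenyl ring with two fluorine atoms. The step as drawn: `CC(C)(C)[S@:1](=[O:5])[S:3][CH2:7]c1cc(F)cc(F)c1>>CC(C)(C)[S:1][OH:5].Fc1cc(F)cc([CH:7]=[S:3])c1`.

As drawn, from left to right, this step is a syn elimination of a thiosulfinate over five centres, giving a thiocarbonyl compound and a sulfenic acid.

Set the two sides against each other: H7-C7 breaks, H7-O5 forms, S3-S1 breaks, C7-S3 rises to a double bond and S1-O5 drops to a single bond. At the transition state the reacting atoms form a ring of five atoms. What has to be known before anyone quotes a height for that saddle point? Which kind of energy is meant? From which zero is it counted? Does either choice move the number, and by how much?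

Unless something else is named, an energy here is an electronic energy at ωB97M-V/def2-TZVP on geometries from B3LYP-D3(BJ)/def2-SVP in the gas phase and a barrier is counted from the reactant at its lowest located minimum. With that convention fixed, the saddle point carries a 23.9 kcal/mol barrier in electronic energy above the reactant at its lowest located minimum at ωB97M-V/def2-TZVP//B3LYP-D3(BJ)/def2-SVP in the gas phase.

A sceptic asks next what the vibrations do at their zero point. The calculation answers with a 20.4 kcal/mol barrier in electronic energy with zero-point energy above the reactant at its lowest located minimum at ωB97M-V/def2-TZVP//B3LYP-D3(BJ)/def2-SVP in the gas phase.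

Heat content is the next thing to check. The enthalpy of activation is the enthalpy of the transition state minus that of the reactant. For this step it comes out as a 20.1 kcal/mol barrier in enthalpy above the reactant at its lowest located minimum at ωB97M-V/def2-TZVP//B3LYP-D3(BJ)/def2-SVP in the gas phase.

What about free energy? Here the step shows a 20.8 kcal/mol barrier in free energy (harmonic, 1 atm) above the reactant at its lowest located minimum at ωB97M-V/def2-TZVP//B3LYP-D3(BJ)/def2-SVP in the gas phase.

How the low modes are handled is a separate question. Their treatment brings a 20.7 kcal/mol barrier in free energy (low modes after Grimme, 1 atm) above the reactant at its lowest located minimum at ωB97M-V/def2-TZVP//B3LYP-D3(BJ)/def2-SVP in the gas phase.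

The standard state also has to be named. One count for this step stands at a 20.8 kcal/mol barrier in free energy (harmonic, 1 M) above the reactant at its lowest located minimum at ωB97M-V/def2-TZVP//B3LYP-D3(BJ)/def2-SVP in the gas phase. Its partner is a 20.7 kcal/mol barrier in free energy (low modes after Grimme, 1 M) above the reactant at its lowest located minimum at ωB97M-V/def2-TZVP//B3LYP-D3(BJ)/def2-SVP in the gas phase.

One doubt remains, and it concerns the zero. Each figure so far starts from one reference, and the end of the path on the reactant side is a starting point of its own. Counted from there, the climb comes out as a 23.8 kcal/mol barrier in electronic energy above the minimum at the reactant end of the path at ωB97M-V/def2-TZVP//B3LYP-D3(BJ)/def2-SVP in the gas phase.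

Where does the step lead? The far end of the path holds the sulfenic acid `CC(C)(C)SO` and the thiocarbonyl compound `Fc1cc(F)cc(C=S)c1`. The step shows a reaction energy that comes to 5.9 kcal/mol in electronic energy between the minima at the two ends of the path at B3LYP-D3(BJ)/def2-SVP in the gas phase. The step has a reaction energy that comes to 15.9 kcal/mol in electronic energy between the minima at the two ends of the path at ωB97M-V/def2-TZVP//B3LYP-D3(BJ)/def2-SVP in the gas phase.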